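A: Take `CC(=O)OC[C:1]#[N+:8][CH-:6]/[CH:2]=[CH:7]/C>>CC(=O)OC[C:1]1=[N:8][CH:6]=[CH:2][C@@H:7]1C`. One bond has to be made, C1-C7, and as drawn none is broken.

B: What else changes in the drawing?

A: C1-N8 drops from a triple to a double bond, C2-C7 drops to a single bond and C6-C2 rises to a double bond. C1 carries the methylene with the ester group, C7 carries the methyl group, and the closure gives a five-membered ring of C1, N8, C6, C2 and C7.

B: What is the step called?

A: As drawn, from left to right, this step is a 1,5-electrocyclisation of a C-vinyl nitrile ylide.

B: Where do the structures come from?

A: The saddle point and the minima on both sides were optimised at B3LYP-D3(BJ)/def2-SVP, and every other level is a single point on those geometries. Energies are given in electronic energy at B3LYP-D3(BJ)/def2-SVP in the gas phase and a barrier is counted from the reactant at its lowest located minimum, unless something else is named.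

B: Then two questions are open. How far does each other level shift the barrier, and how high is the barrier at each?

A: Take the shifts in turn. To begin, in electronic energy in the gas phase, the change from B3LYP-D3(BJ)/def2-SVP to B3LYP/6-31G(d)//B3LYP-D3(BJ)/def2-SVP moves the barrier, counted from the reactant at its lowest located minimum, by 0.3 kcal/mol: the two values count as about the same.

B: And the next level?

A: Here, in electronic energy in the gas phase, the change from B3LYP-D3(BJ)/def2-SVP to B3LYP-D3(BJ)/6-31G(d)//B3LYP-D3(BJ)/def2-SVP lowers the barrier, counted from the reactant at its lowest located minimum, by 1.2 kcal/mol. Then, in electronic energy in the gas phase, the change from B3LYP-D3(BJ)/def2-SVP to ωB97M-V/def2-TZVP//B3LYP-D3(BJ)/def2-SVP lowers the barrier, counted from the reactant at its lowest located minimum, by 2.3 kcal/mol.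

B: Two levels remain.

A: For the first of them, in electronic energy in the gas phase, the change from B3LYP-D3(BJ)/def2-SVP to ωB97X-D/def2-SVP//B3LYP-D3(BJ)/def2-SVP moves the barrier, counted from the reactant at its lowest located minimum, by 0.2 kcal/mol: the two values count as about the same. For the other, in electronic energy in the gas phase, the change from B3LYP-D3(BJ)/def2-SVP to ωB97X-D/def2-TZVP//B3LYP-D3(BJ)/def2-SVP moves the barrier, counted from the reactant at its lowest located minimum, by 0.5 kcal/mol: the two values count as about the same.

B: Now the barriers themselves, in that order.

A: Keeping the structures of the saddle point and of the minima on both sides as B3LYP-D3(BJ)/def2-SVP gave them, the barrier in electronic energy above the reactant at its lowest located minimum in the gas phase is 13.1 kcal/mol at B3LYP-D3(BJ)/def2-SVP, 12.8 kcal/mol at B3LYP/6-31G(d), 11.9 kcal/mol at B3LYP-D3(BJ)/6-31G(d), 10.8 kcal/mol at ωB97M-V/def2-TZVP, 12.9 kcal/mol at ωB97X-D/def2-SVP and 12.6 kcal/mol at ωB97X-D/def2-TZVP.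

B: And the reaction energies, level by level?

A: For the closure of the ring, the calculation has a reaction energy of -35.7 kcal/mol in electronic energy between the reactant and the product, each at its lowest located minimum at B3LYP-D3(BJ)/def2-SVP in the gas phase. The next value is a reaction energy of -36.8 kcal/mol in electronic energy between the reactant and the product, each at its lowest located minimum at B3LYP/6-31G(d)//B3LYP-D3(BJ)/def2-SVP in the gas phase. After it stands a reaction energy of -38.0 kcal/mol in electronic energy between the reactant and the product, each at its lowest located minimum at B3LYP-D3(BJ)/6-31G(d)//B3LYP-D3(BJ)/def2-SVP in the gas phase.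

B: And the remaining three?

A: The step then shows a reaction energy of -44.5 kcal/mol in electronic energy between the reactant and the product, each at its lowest located minimum at ωB97M-V/def2-TZVP//B3LYP-D3(BJ)/def2-SVP in the gas phase. Next comes a reaction energy of -43.4 kcal/mol in electronic energy between the reactant and the product, each at its lowest located minimum at ωB97X-D/def2-SVP//B3LYP-D3(BJ)/def2-SVP in the gas phase. The list closes with a reaction energy of -42.5 kcal/mol in electronic energy between the reactant and the product, each at its lowest located minimum at ωB97X-D/def2-TZVP//B3LYP-D3(BJ)/def2-SVP in the gas phase.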